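The forecaster saw the structures, the bonds that change, the level and the medium. It saw no number from the calculation. The step as drawn runs `CC(C)[C:5]#[N+:3][O-:4].Cl[C:2]#[CH:1]>>CC(C)[c:5]1[n:3][o:4][cH:1][c:2]1Cl`. As drawn, from left to right, this step is a 1,3-dipolar cycloaddition of a nitrile oxide to an alkyne. Partner A is `CC(C)[C:5]#[N+:3][O-:4]`, which bears N3, O4 and C5, and partner B is `[CH:1]#[C:2]Cl`, which bears C1 and C2.

What can be read off the drawing? Chlorine stands on C2, the isopropyl group stands on C5, and C1 carries a hydrogen. N3 lies between C5 and O4 in partner A. Two bonds must form, C5-C2 and O4-C1, and a ring of five atoms closes.

What lengths might the new bonds have at the transition state? The forecaster expected both of them to be long. It reasoned that the carbon-carbon bond would be the one governed by the main orbital interaction. The carbon-oxygen distance should be somewhat longer than the carbon-carbon distance. The isopropyl group near the chlorine should also stretch the carbon-carbon contact slightly.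

Where might the transition state lie on the path? The forecaster reasoned that a strongly exergonic reaction would push the saddle point toward the reactants, and it concluded that the transition state would be early.

How high might the barrier be? The forecaster reasoned that the linear alkyne would have to bend. It thought that chlorine would narrow the orbital gap somewhat, but it judged that a carbon-carbon bond at the substituted end would add to the barrier. Bringing two molecules into one tight transition state should exact a further price.

Now the lengths. The optimised saddle point has C5-C2 at 2.25 Å at the transition state, and the forecast of 2.20 Å for C5-C2 is 0.05 Å shorter than the calculated value and counts as a hit. The other forming bond appears as O4-C1 at 2.31 Å: the forecast of 2.35 Å for O4-C1 is 0.04 Å longer than the calculated value and counts as a hit. The finished ring has C5-C2 at 1.44 Å at the product end of the path and O4-C1 at 1.34 Å.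

How far have the bonds come at the saddle point? For this question, charges are IAO charges and bond orders are Wiberg bond orders in the IAO basis, at B3LYP-D3(BJ)/def2-SVP. The bond order of C5-C2 at the transition state, 0.26, and that of O4-C1, 0.21, are about the same. The two forming bonds have made 20% of their change in bond order on average at the transition state. Inside the partners, the calculation has an N3-O4 bond order of 1.41, a C5-N3 bond order of 2.15 and a C2-C1 bond order of 2.57. The blind forecast that the transition state would be early holds: this is an early transition state.

Has charge moved between the partners by then? Partner A has given up 0.05 e of charge at the transition state, and partner B has taken up 0.05 e of charge at the transition state.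

What does it cost to reach this structure? For the energies, the setting, unless another is named: free energy (harmonic, 1 M), ωB97M-V/def2-TZVP//B3LYP-D3(BJ)/def2-SVP, the gas phase, with a barrier measured from the separated molecules. Each partner pays for its distortion: the electronic distortion energy of partner A at B3LYP-D3(BJ)/def2-SVP in the gas phase, 15.5 kcal/mol, is larger than that of partner B, 8.7 kcal/mol. Opposite that expense stands an electronic interaction energy of -14.0 kcal/mol between the two distorted partners at the transition state at B3LYP-D3(BJ)/def2-SVP in the gas phase. The step from end to end carries a reaction energy of -72.2 kcal/mol between the separate, relaxed molecules of the two sides, in free energy (harmonic, 1 M) at ωB97M-V/def2-TZVP//B3LYP-D3(BJ)/def2-SVP in the gas phase.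

That leaves the height of the climb. The electronic profile has a 10.1 kcal/mol barrier above the separated molecules, in electronic energy at B3LYP-D3(BJ)/def2-SVP in the gas phase. The calculation gives a 24.9 kcal/mol barrier above the separated molecules, in free energy (harmonic, 1 M) at ωB97M-V/def2-TZVP//B3LYP-D3(BJ)/def2-SVP in the gas phase. The blind forecast of 22.0 kcal/mol for the barrier in free energy (harmonic, 1 M) above the separated molecules at ωB97M-V/def2-TZVP//B3LYP-D3(BJ)/def2-SVP in the gas phase lies 2.9 kcal/mol under the calculated value.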